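Two bonds have to break in `O=[S:7]1(=O)[CH2:4][CH:8]=[C:6](C(F)(F)F)[C@H:5]1c1ccccc1>>O=[S:7]=O.FC(F)(F)/[C:6]([CH:8]=[CH2:4])=[CH:5]\c1ccccc1`, C4-S7 and C5-S7, and none has to be made between atoms that are still apart. As drawn, from left to right, this step is a cheletropic loss of sulfur dioxide from a 3-sulfolene to a diene.

What is the starting molecule? It is a five-membered ring of one sulfur and four carbons, running S7, C4, C8, C6, C5 and back to S7. The sulfur S7 carries two oxygens, each by a double bond, and is bonded to carbon on two sides. The ring holds one carbon-carbon double bond, C8-C6, and it lies opposite the sulfur.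

What sits on each ring carbon? C4 is a methylene carbon with two hydrogens, bonded to S7 and C8. C8 bears one hydrogen. C6 bears the trifluoromethyl group and no hydrogen. C5 bears one hydrogen and the phenyl group, and it is the one stereocentre of the molecule as drawn. Of the two carbons bonded to S7, C5 alone carries a substituent other than hydrogen.

What becomes of these atoms? S7 leaves with its two oxygens as `O=S=O`. The four ring carbons remain as the open-chain diene `[CH2:4]=[CH:8]/[C:6](=[CH:5]/c1ccccc1)C(F)(F)F`, in which C4-C8 rises to a double bond, C6-C5 rises to a double bond and C8-C6 drops to a single bond. C4 is now a methylene end, and C5 is a stereocentre no longer. On the new double bond C6-C5, the phenyl group stands cis to the trifluoromethyl group as drawn.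

Gas phase, electronic energies, barriers from the reactant at its lowest located minimum; the geometries come from B3LYP-D3(BJ)/def2-SVP.

+1.1 kcal/mol: by so much this step's barrier moves from B3LYP/def2-SVP, 17.4 kcal/mol, to B3LYP-D3(BJ)/def2-SVP, 18.5 kcal/mol. For that change the class's median is 0.0 kcal/mol over 477 steps computed alike; eight of ten lie between -1.0 kcal/mol and +1.1 kcal/mol; this step lies at the upper edge of that span. A small median move, 0.0 kcal/mol: on a next step of this class computed alike allow for 1.1 kcal/mol around the barrier at B3LYP/def2-SVP with the median added: so near the sum came to the barrier at B3LYP-D3(BJ)/def2-SVP in eight of ten or more of these steps. Tried on this step: 17.4 kcal/mol expected, 18.5 kcal/mol found at B3LYP-D3(BJ)/def2-SVP: off by 1.1 kcal/mol, inside the allowance. This step's barrier is better taken from ωB97M-V/def2-TZVP, which on the same geometries gives 32.4 kcal/mol.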